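Take the groups on the reacting atoms as you find them drawn in this reaction: `C[C:3](=O)[N:7](C)/[C:2](C)=[N:4]/C1CCC1>>C[C:3](=O)[N:4](C1CCC1)/[C:2](C)=[N:7]/C`. The step drawn here, read from left to right, is a 1,3-shift of an acyl group between the two nitrogens of an amidine.

Where do you start? Start at N7, which carries three groups: a methyl group, an acetyl group joined through its carbon C3, and the amidine carbon C2, joined by a single bond. What sits on C2? You find a methyl group, the single bond to N7 and a double bond to N4. And N4? Beyond that double bond, it carries a cyclobutyl group, a ring of four carbons joined to N4 through one ring carbon. C3 carries a methyl group and a doubly bonded oxygen, and its third bond goes to N7.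

Now you can see that N7 and N4 are both bonded to C2, so the two nitrogens stand one atom apart. Which bonds have to change? You can name four of them. C3-N7 breaks, and C3-N4 forms. N7-C2 rises to a double bond, and C2-N4 drops to a single bond. The methyl group on C2 and the cyclobutyl ring stay as drawn, and you will see that the acetyl group keeps its methyl group and its oxygen. Reactant and product are isomers.

What is new in the product? N4 now bears the acetyl group, the cyclobutyl group and a single bond to C2, while N7 bears its methyl group and a double bond to C2.

Barriers from the reactant at its lowest located minimum, in electronic energy, in the gas phase, on geometries optimised at B3LYP-D3(BJ)/def2-SVP. This step's barrier is 30.2 kcal/mol at B3LYP-D3(BJ)/def2-SVP and 31.4 kcal/mol at ωB97M-V/def2-TZVP: it moves by +1.2 kcal/mol. The class's own record, 51 steps computed alike: a median move of +1.4 kcal/mol, eight of ten from +0.8 kcal/mol to +2.0 kcal/mol: this step lies inside that span. A next step of this class computed alike: its barrier at B3LYP-D3(BJ)/def2-SVP plus the class's median, give or take 0.6 kcal/mol, is what to expect at ωB97M-V/def2-TZVP: it held in eight of ten or more of these steps. This step's own sum, 31.6 kcal/mol, misses its barrier at ωB97M-V/def2-TZVP by 0.2 kcal/mol: within the allowance; taken as it is, the barrier at B3LYP-D3(BJ)/def2-SVP misses that at ωB97M-V/def2-TZVP by 1.2 kcal/mol; this step is one of the 51 steps counted.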